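Three bonds are in play in `Clc1cccc(C[C:3]#[CH:2])c1.C[S:6][OH:4]>>C[S@:6]([C:3](Cc1cccc(Cl)c1)=[CH2:2])=[O:4]`: C2-H4 and C3-S6 form, and O4-H4 breaks. Look at the two partners. In `[CH:2]#[C:3]Cc1cccc(Cl)c1`, C2 and C3 are the two carbons of the triple bond; C2 is the end that bears a hydrogen, and C3 bears the chain to the chlorinated ring. In `C[S:6][OH:4]`, S6 carries a methyl group and O4, and O4 carries H4. So H4 moves from O4 to C2, and S6 attaches to C3.

As drawn, from left to right, this step is a syn addition of a sulfenic acid to an alkyne over five centres, giving the vinyl sulfoxide.

What is open here? How high is the barrier of this step? And when you quote it, which number do you mean, with one saddle point and several kinds of energy to choose from?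

Start with the bare electronic energy. For this whole case, unless something else is named, barriers are counted from the separated molecules and given in electronic energy, in the gas phase, at ωB97M-V/def2-TZVP//B3LYP-D3(BJ)/def2-SVP. The calculation finds a barrier that comes to 9.9 kcal/mol above the separated molecules, in electronic energy at ωB97M-V/def2-TZVP//B3LYP-D3(BJ)/def2-SVP in the gas phase.

Now add the zero-point energy. Where does that leave you? The step shows a barrier that comes to 8.7 kcal/mol above the separated molecules, in electronic energy with zero-point energy at ωB97M-V/def2-TZVP//B3LYP-D3(BJ)/def2-SVP in the gas phase.

Which way does the next shift go? Going from electronic energy to enthalpy at B3LYP-D3(BJ)/def2-SVP in the gas phase lowers the barrier, counted from the separated molecules, by 2.1 kcal/mol. For the step as a whole, you then have a barrier that comes to 7.8 kcal/mol above the separated molecules, in enthalpy at ωB97M-V/def2-TZVP//B3LYP-D3(BJ)/def2-SVP in the gas phase.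

Now turn to free energy, with every vibration treated as harmonic. Which way this time? Going from electronic energy to free energy (harmonic, 1 atm) at B3LYP-D3(BJ)/def2-SVP in the gas phase raises the barrier, counted from the separated molecules, by 13.2 kcal/mol. You can write the step down as a barrier that comes to 23.1 kcal/mol above the separated molecules, in free energy (harmonic, 1 atm) at ωB97M-V/def2-TZVP//B3LYP-D3(BJ)/def2-SVP in the gas phase.

What about the low modes? In the treatment after Grimme, each vibration's entropy lies between that of a harmonic oscillator and that of a free rotor, and the softer the vibration, the closer it comes to the rotor, while zero-point energy and enthalpy stay harmonic. With that treatment, the step has a barrier that comes to 23.0 kcal/mol above the separated molecules, in free energy (low modes after Grimme, 1 atm) at ωB97M-V/def2-TZVP//B3LYP-D3(BJ)/def2-SVP in the gas phase.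

One choice remains, the standard state. Change it, and the harmonic treatment gives a barrier that comes to 21.2 kcal/mol above the separated molecules, in free energy (harmonic, 1 M) at ωB97M-V/def2-TZVP//B3LYP-D3(BJ)/def2-SVP in the gas phase. The treatment of the low modes, on that same standard state, gives a barrier that comes to 21.1 kcal/mol above the separated molecules, in free energy (low modes after Grimme, 1 M) at ωB97M-V/def2-TZVP//B3LYP-D3(BJ)/def2-SVP in the gas phase.

And where does the step lead? The product `[CH2:2]=[C:3](Cc1cccc(Cl)c1)[S@@:6](C)=[O:4]` has S6 on C3 and the former H4 on C2. The path shows a reaction energy of -16.7 kcal/mol between the minima at the two ends of the path, in electronic energy at B3LYP-D3(BJ)/def2-SVP in the gas phase. The step has a reaction energy of -23.6 kcal/mol between the minima at the two ends of the path, in electronic energy at ωB97M-V/def2-TZVP//B3LYP-D3(BJ)/def2-SVP in the gas phase.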